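In `Clc1ccccc1C1([S@@H+:7][SiH2-:2])CC1>>Clc1ccccc1C1([S:7][SiH3:2])CC1`, the bond to be made is Si2-H7 and the bond to be broken is S7-H7. The step drawn here, read from left to right, is a shift of a hydrogen from sulfur to silicon in the Lewis adduct of a silylene with a single thiol molecule, the second half of the insertion into the S-H bond, computed in the gas phase. The reactant, `[SiH2-:2][SH+:7]C1(c2ccccc2Cl)CC1`, carries two formal charges on neighbouring atoms: plus on S7 and minus on Si2. S7 has three partners there: Si2, H7 and a carbon of a cyclopropane ring. Si2 has S7 and two hydrogens, neither of them the former H7. The sulfur-bound carbon of the cyclopropane ring also bears a phenyl ring, and that phenyl ring has a chlorine on the carbon next to its point of attachment. In the product, `[SiH3:2][S:7]C1(c2ccccc2Cl)CC1`, no atom carries a formal charge. S7 has two partners, Si2 and the cyclopropane carbon, while Si2 has S7 and three hydrogens, one of which is the former H7. H7 passes between two atoms that are directly bonded to each other in the reactant. A barrier is counted from the reactant at its lowest located minimum; the geometries are those optimised in the gas phase, and a solvent model enters by single-point energies on them; one level serves throughout, B3LYP-D3(BJ)/def2-SVP, and the energies are electronic. For this step a barrier of 17.4 kcal/mol in the gas phase stands beside one of 20.8 kcal/mol in a conductor-like polarizable continuum model of acetonitrile, and the shift is +3.4 kcal/mol. With 141 steps of this class counted, the shifts centre on a median of +3.7 kcal/mol, with eight of ten inside +2.8 kcal/mol to +4.6 kcal/mol; this step, itself counted, lies within that span. Should a further step of the class come up, add 3.7 kcal/mol to its barrier in the gas phase to estimate the one in the conductor-like model of acetonitrile; the margin on that is 0.9 kcal/mol, the farthest that the span runs from its median; the margin tells how well the one medium's barrier can stand in for the other's, nothing on the continuum model's accuracy. On the present step 17.4 kcal/mol plus 3.7 kcal/mol comes out at 21.1 kcal/mol, while the conductor-like model of acetonitrile gives 20.8 kcal/mol, and that leaves 0.3 kcal/mol, inside the margin; without the 3.7 kcal/mol of the rule the gap is 3.4 kcal/mol.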